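Two bonds have to be made in `CC[N:8]=[N+:3]=[N-:5].COC(=O)C[C:7]#[C:6]C>>CC[n:8]1[n:3][n:5][c:6](C)[c:7]1CC(=O)OC`: N8-C7 and N5-C6. Nothing has to break. The azide `CC[N:8]=[N+:3]=[N-:5]` brings N8, N3 and N5 as a chain of three nitrogens, and the alkyne `C[C:6]#[C:7]CC(=O)OC` brings C7 and C6, joined by a triple bond. Those five atoms end up as the five-membered ring of `CC[n:8]1[n:3][n:5][c:6](C)[c:7]1CC(=O)OC`, with the ethyl group on N8, the methyl group on C6 and the varying group on C7.

For anyone planning this ring closure, the azide is the same in all four members, and so is the methyl group on C6. The one change is the group on C7, the carbon that bonds to N8. So the variation stands directly on one end of a new bond, and C7 is itself joined to C6, the carbon that bonds to N5.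

The (methoxycarbonyl)methyl member puts a methylene carbon between C7 and the ester group. The other three put a ring straight on C7: `C[C:6]#[C:7]c1ncco1` for the oxazol-2-yl member, `C[C:6]#[C:7]c1ccccn1` for the 2-pyridyl member and `C[C:6]#[C:7]c1cccnc1` for the 3-pyridyl member. The ring of the oxazol-2-yl member has five atoms, with oxygen and nitrogen both bonded to the carbon attached to C7. The pyridine rings have six atoms. In the 2-pyridyl member the ring nitrogen is bonded to the carbon attached to C7; in the 3-pyridyl member a ring carbon stands between them. As drawn, that makes three groups: a chain link to C7 in one member, a ring nitrogen bonded to the attachment carbon in two members, and a ring nitrogen set one carbon back in the 3-pyridyl member.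

Three things are worth asking before choosing an alkyne. How high is the barrier for each group on C7? Does the reaction energy move along with it? And how do the two new bonds compare at the transition state?

Energies come first, and one convention covers them: the setting, unless another is named: electronic energy, ωB97M-V/def2-TZVP//B3LYP-D3(BJ)/def2-SVP, the gas phase; a barrier is measured from the complex of the two partners. The (methoxycarbonyl)methyl and oxazol-2-yl members make the opening comparison: the barrier in electronic energy above the complex of the two partners at ωB97M-V/def2-TZVP//B3LYP-D3(BJ)/def2-SVP in the gas phase for the oxazol-2-yl member, 23.2 kcal/mol, is lower than that for the (methoxycarbonyl)methyl member, 25.5 kcal/mol. The two pyridyl alkynes, isomers that differ in where the ring nitrogen stands, make the second: the barrier in electronic energy above the complex of the two partners at ωB97M-V/def2-TZVP//B3LYP-D3(BJ)/def2-SVP in the gas phase for the 2-pyridyl member, 24.1 kcal/mol, and that for the 3-pyridyl member, 25.0 kcal/mol, are about the same. Across all four, the calculation spans a range of 2.3 kcal/mol between the lowest and the highest value of the barrier in electronic energy above the complex of the two partners at ωB97M-V/def2-TZVP//B3LYP-D3(BJ)/def2-SVP in the gas phase in the series.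

Next comes the energy of the whole ring closure: in rising order of the reaction energy in electronic energy between the minima at the two ends of the path at ωB97M-V/def2-TZVP//B3LYP-D3(BJ)/def2-SVP in the gas phase: the oxazol-2-yl member, -72.3 kcal/mol; the 2-pyridyl member, -71.0 kcal/mol; the (methoxycarbonyl)methyl member, -69.5 kcal/mol; the 3-pyridyl member, -67.8 kcal/mol. Does the reaction energy go along with the barrier here? Among the four members, in every pair that differs in both, the lower barrier in electronic energy above the complex of the two partners at ωB97M-V/def2-TZVP//B3LYP-D3(BJ)/def2-SVP in the gas phase goes with the lower reaction energy between the minima at the two ends of the path. On to the geometry at the top of the path.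

How far apart are the atoms of each new bond there? In the optimised structures, N5-C6 at the transition state of the (methoxycarbonyl)methyl member, 2.15 Å, is shorter than N8-C7, 2.22 Å, and N8-C7 at the transition state of the 3-pyridyl member, 2.22 Å, is longer than N5-C6, 2.15 Å. Among the two members with a ring nitrogen bonded to the attachment carbon, N5-C6 at the transition state of the 2-pyridyl member, 2.16 Å, is shorter than N8-C7, 2.22 Å, while N8-C7 at the transition state of the oxazol-2-yl member, 2.20 Å, and N5-C6, 2.18 Å, are about the same.

Bond orders give a second view, and the bond orders are of Wiberg's kind, in the IAO basis, at B3LYP-D3(BJ)/def2-SVP. How far has each new bond come in its change? In the calculation, N8-C7 has made 21% of its change in bond order at the transition state of the (methoxycarbonyl)methyl member, and N5-C6 has made 23% of its change in bond order. Turning to the oxazol-2-yl member, N8-C7 has made 22% of its change in bond order at the transition state of the oxazol-2-yl member, and N5-C6 has made 21% of its change in bond order. Read bond against bond, at the transition state of the (methoxycarbonyl)methyl member, N5-C6 and N8-C7 are about equally far along, and at the transition state of the oxazol-2-yl member, N8-C7 and N5-C6 are about equally far along. For the pyridyl pair, N5-C6 and N8-C7 are about equally far along at the transition state of the 2-pyridyl member, and at the transition state of the 3-pyridyl member, N5-C6 and N8-C7 are about equally far along. Taking the whole path into view, the transition state is early in all four members.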